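Start with what the drawings show. The diene `[CH2:8]=[CH:2]/[CH:7]=[CH:1]/N(C)C` carries a dimethylamino group on C1, and its other end, C8, is a plain methylene carbon. In the alkene `[CH2:5]=[CH:6][N+](=O)[O-]` the nitro group sits on C6, next to the methylene carbon C5. The product `CN(C)[C@H]1C=CCC[C@@H]1[N+](=O)[O-]` is a cyclohexene in which the amino-bearing carbon and the nitro-bearing carbon are neighbours.

Which bonds must change to get there? C8-C5 forms and C1-C6 forms. C2-C7 rises to a double bond. C8-C2, C7-C1 and C5-C6 each drop to a single bond. At the transition state the reacting atoms form a ring of six atoms, in the exo shape.

How high would one place the barrier from the structures alone? The forecaster reasoned that the amino group pushes electron density toward the remote diene terminus, and that the nitro group pulls density out of the alkene. It reasoned that the frontier orbitals of the two molecules should therefore lie close in energy. Such a pairing was expected to give a barrier well below that of an unsubstituted diene and alkene. The forecaster assumed that the diene starts extended and would first have to rotate into the reactive shape.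

How much energy should the ring closure release? The forecaster argued that two pi bonds would be traded for two sigma bonds. It thought that the conjugation of the amino group with the diene and of the nitro group with the alkene would be given up, so the release was expected to be tempered.

A convention is needed before any value: unless something else is named, an energy here is an electronic energy at ωB97M-V/def2-TZVP on geometries from B3LYP-D3(BJ)/def2-SVP in the gas phase, and a barrier is counted from the separated molecules.

For the saddle point the calculation gives a barrier of 5.9 kcal/mol in electronic energy above the separated molecules at ωB97M-V/def2-TZVP//B3LYP-D3(BJ)/def2-SVP in the gas phase. The blind forecast of 10.0 kcal/mol for the barrier in electronic energy above the separated molecules at ωB97M-V/def2-TZVP//B3LYP-D3(BJ)/def2-SVP in the gas phase was 4.1 kcal/mol too high.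

From where else can the count begin? With a second starting point the same saddle point has a barrier of 10.6 kcal/mol in electronic energy above the complex of the two partners at ωB97M-V/def2-TZVP//B3LYP-D3(BJ)/def2-SVP in the gas phase.

What do other levels make of the same geometries? Set side by side, keeping the structures of the saddle point and of the minima on both sides as B3LYP-D3(BJ)/def2-SVP gave them, the barrier in electronic energy above the separated molecules in the gas phase is -3.5 kcal/mol at B3LYP-D3(BJ)/def2-SVP, 0.9 kcal/mol at B3LYP-D3(BJ)/def2-TZVP, -4.0 kcal/mol at PBE0-D3(BJ)/def2-SVP, 1.4 kcal/mol at ωB97X-D/def2-SVP and 5.9 kcal/mol at ωB97M-V/def2-TZVP.

Does a surrounding medium move the value? For the polar medium, going from the gas phase to a conductor-like polarizable continuum model of acetonitrile at B3LYP-D3(BJ)/def2-SVP, in electronic energy, moves the barrier, counted from the separated molecules, by 0.1 kcal/mol, which counts as about the same.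

On the energy of the whole step: the blind forecast of -37.0 kcal/mol for the reaction energy in electronic energy between the separate, relaxed molecules of the two sides at ωB97M-V/def2-TZVP//B3LYP-D3(BJ)/def2-SVP in the gas phase was 6.8 kcal/mol too high.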